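`CC(=O)[C:8]#[N+:3][O-:2].c1csc([C:9]#[CH:6])c1`

Two new bonds have to be made here: C8-C6 forms and O2-C9 forms. Nothing is cut outright. The partners are `CC(=O)[C:8]#[N+:3][O-:2]`, which carries an acetyl group on C8 and a formal negative charge on O2, and `c1csc([C:9]#[CH:6])c1`, an alkyne with a thiophene ring on C9 and a hydrogen on C6. C8, N3 and O2 are joined in a row in one molecule; C6 and C9 are joined in the other. Link the two ends of the row to the two alkyne carbons and a ring closes, so the product is `CC(=O)[c:8]1[n:3][o:2][c:9](-c2cccs2)[cH:6]1`, a five-membered ring as drawn, with the acetyl group still on C8 and the thiophene still on C9. Along the way the triple bond C6-C9 and the triple bond C8-N3 each give up bonding as drawn.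

At the saddle point the reacting atoms form a ring of five atoms. That structure, and the minima on either side of it, were optimised at B3LYP-D3(BJ)/def2-SVP; the other levels are single points on those same structures.

What a synthetic chemist wants from such a result is a barrier height. How high is it, and how does the number depend on the level named beside it? A word on conventions comes before any energy: the level is B3LYP-D3(BJ)/def2-SVP in the gas phase and the energies are given in electronic energy, unless something else is named; a barrier is counted from the separated molecules.

For the height of the climb, the barrier in electronic energy above the separated molecules in the gas phase, always with the saddle point and the minima on both sides as optimised at B3LYP-D3(BJ)/def2-SVP, comes to 3.8 kcal/mol at B3LYP-D3(BJ)/def2-SVP, 8.8 kcal/mol at B3LYP/def2-SVP and 4.1 kcal/mol at PBE0-D3(BJ)/def2-SVP.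

How does the energy of the whole reaction come out? The geometry's own level yields a -85.0 kcal/mol reaction energy in electronic energy between the separate, relaxed molecules of the two sides at B3LYP-D3(BJ)/def2-SVP in the gas phase. Leaving the dispersion term out, one obtains a -79.2 kcal/mol reaction energy in electronic energy between the separate, relaxed molecules of the two sides at B3LYP/def2-SVP//B3LYP-D3(BJ)/def2-SVP in the gas phase. The third level returns a -92.8 kcal/mol reaction energy in electronic energy between the separate, relaxed molecules of the two sides at PBE0-D3(BJ)/def2-SVP//B3LYP-D3(BJ)/def2-SVP in the gas phase.

What remains is the size of the shifts in the barrier. For the dispersion term, at B3LYP-D3(BJ)/def2-SVP, in electronic energy, the D3(BJ) dispersion term lowers the barrier, counted from the separated molecules, by 5.0 kcal/mol. For the change of level, going from B3LYP-D3(BJ)/def2-SVP to PBE0-D3(BJ)/def2-SVP//B3LYP-D3(BJ)/def2-SVP, in electronic energy in the gas phase, moves the barrier, counted from the separated molecules, by 0.3 kcal/mol, which counts as about the same.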